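Which groups sit at the reacting atoms of this reaction, `FC(F)(F)c1cccc[n:9]1.C[C:1]1(C(F)(F)F)[O:2][O:6]1>>FC(F)(F)c1cccc[n+:9]1[O-:2].C[C:1](C(F)(F)F)=[O:6]`? You find a trifluoromethyl group on the ring carbon next to N9, and on C1 a methyl group beside a second trifluoromethyl group. As drawn, from left to right, this step is an oxidation of a pyridine at nitrogen to its N-oxide by a dioxirane.

Now take the two molecules in turn. What is on the left? `FC(F)(F)c1cccc[n:9]1` is a six-membered ring of five carbons and one nitrogen, and that nitrogen is N9. N9 has two ring carbons as neighbours: one carries the trifluoromethyl group, the other a hydrogen. N9 has no third substituent and no formal charge. Its partner, `C[C:1]1(C(F)(F)F)[O:2][O:6]1`, is a three-membered ring of one carbon and two oxygens. The carbon, C1, is bonded to both oxygens, O2 and O6, and those two oxygens are bonded to each other.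

Which oxygen ends up on the nitrogen? By the labels it is O2: N9-O2 forms. What does O2 give up? Both of its ring bonds: O2-O6 breaks and O2-C1 breaks. O6 remains on C1, and O6-C1 rises to a double bond. On the right you then have `[O-:2][n+:9]1ccccc1C(F)(F)F`, where N9 bears a formal positive charge and O2, bonded to N9 alone, a formal negative charge, and the ketone `C[C:1](=[O:6])C(F)(F)F`, with its carbonyl group at C1.

The geometries come from B3LYP-D3(BJ)/def2-SVP; the barriers, electronic energies in the gas phase, count from the separated molecules. From B3LYP-D3(BJ)/def2-SVP to ωB97M-V/def2-TZVP this step's barrier goes from 7.8 kcal/mol to 19.6 kcal/mol: by +11.8 kcal/mol. The class's own record, 33 steps computed alike: a median move of +11.1 kcal/mol, eight of ten from +10.6 kcal/mol to +11.9 kcal/mol: this step lies inside that span. On a next step computed alike the B3LYP-D3(BJ)/def2-SVP barrier and the class's median together estimate the barrier that ωB97M-V/def2-TZVP would give, allowance 0.8 kcal/mol: no fewer than eight of ten counted steps lay within the allowance. If nothing is added, this step's barrier at B3LYP-D3(BJ)/def2-SVP is 11.8 kcal/mol off the one at ωB97M-V/def2-TZVP; the sum with the median is 18.9 kcal/mol, 0.7 kcal/mol the distance left: within the allowance. This step is one of the 33 steps counted.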